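The forecaster had the drawn structures and the list of bonds that change. Energies, lengths and charges stayed hidden from it. I start from the same place. The step is `N[C:2](N)=[CH2:3].C[N:4](C)[CH3:6]>>C[N:4](C)[CH2:3][C:2](N)(N)[CH3:6]`. Here partner A is `C[N:4](C)[CH3:6]`, which bears N4 and C6, and partner B is `[CH2:3]=[C:2](N)N`, which bears C2 and C3.

I read the drawing. Neither molecule bears a formal charge. C6 is a methyl carbon on N4, and N4 carries two further methyl groups. C2 carries two amino groups and a double bond to C3. C6-C2 forms. N4-C3 forms. C6-N4 breaks. C2-C3 drops to a single bond. In the product, C2 holds the two amino groups, the methyl C6 and the methylene C3, and C3 is joined to N4. The methyl carbon travels from N4 to C2, and N4 attaches to C3. The reacting atoms C6, N4, C3 and C2 form a ring of four atoms at the transition state.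

Now I follow the forecaster. It reasoned that the two amino groups would push electron density into the double bond. It expected C3 to be the electron-rich end, and it judged C2 the wrong end for taking up a methyl electrophile. It thought a neutral amine would be a poor leaving group for a methyl. It argued that squeezing the methyl between N4 and C2 would make an awkward transition state. The forecaster concluded that each of these points would push the barrier up. It pictured the methyl carbon roughly midway between N4 and C2. It expected the breaking bond to be stretched and the forming carbon-carbon bond to be still long. The forecaster judged the exchanged bonds comparable in strength, and it inferred a central transition state.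

I turn to the calculation and ask how high the step is. Barriers are counted from the separated molecules; unless something else is named they are given in electronic energy, in the gas phase, at ωB97M-V/def2-TZVP//B3LYP-D3(BJ)/def2-SVP. Two molecules must bend out of shape and then meet, and I take that cost apart. The 42.7 kcal/mol of electronic energy to distort partner A, the 48.4 kcal/mol of electronic energy to distort partner B and the electronic interaction energy of -7.0 kcal/mol between them add up to the barrier of 84.1 kcal/mol in electronic energy above the separated molecules at B3LYP-D3(BJ)/def2-SVP in the gas phase. For the height itself I take an 89.6 kcal/mol barrier in electronic energy above the separated molecules at ωB97M-V/def2-TZVP//B3LYP-D3(BJ)/def2-SVP in the gas phase. The blind forecast of 45.0 kcal/mol for the barrier in electronic energy above the separated molecules at ωB97M-V/def2-TZVP//B3LYP-D3(BJ)/def2-SVP in the gas phase came out 44.6 kcal/mol too low.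

Next comes the geometry. I take the bond that breaks. The reactant has a C6-N4 distance of 1.45 Å at the reactant end of the path, and the saddle point has a C6-N4 distance of 1.90 Å at the transition state. The forecast of 2.05 Å for C6-N4 came out 0.15 Å too long, which counts as a hit.

I go to the new carbon-carbon bond. The product has a C6-C2 distance of 1.53 Å at the product end of the path, and the saddle point has a C6-C2 distance of 2.40 Å at the transition state. The forecast of 2.25 Å for C6-C2 came out 0.15 Å too short, which counts as a hit. Even so, the methyl carbon sits nearer to N4 at the saddle point than in the forecaster's roughly midway picture.

One bond remains. The saddle point has an N4-C3 distance of 1.52 Å, and the product has an N4-C3 distance of 1.45 Å at the product end of the path.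

Now the electrons. Here the charges are IAO charges and the bond orders are of Wiberg's kind, in the IAO basis, at B3LYP-D3(BJ)/def2-SVP. I follow the charge between the molecules. At the saddle point, partner A has given up 0.25 e of charge at the transition state, and partner B has taken up 0.25 e of charge at the transition state. I note the frontier orbitals too: the gap from the HOMO of partner B to the LUMO of partner A at B3LYP-D3(BJ)/def2-SVP, 6.6 eV, is smaller than the gap from the HOMO of partner A to the LUMO of partner B at B3LYP-D3(BJ)/def2-SVP, 7.1 eV.

I count the bonds at the saddle point. I see C6-C2 with a bond order of 0.37 at the transition state and N4-C3 with a bond order of 0.88. Beside them stand C6-N4 with a bond order of 0.53 and C2-C3 with a bond order of 1.06.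

How far has each bond come? C6-C2 has made 37% of its change in bond order. N4-C3 has made 87% of its change in bond order. C6-N4 has made 48% of its change in bond order. On the shape of the path, the path has a single stage. On average the three forming and breaking bonds stand at 57% of their change in bond order at the transition state. The blind forecast that the transition state would be central holds: the transition state is central.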